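Which bonds have to be made and broken, named by their atom labels, comes straight from the reaction as drawn: `CC(C)(C)[N+:6](=[CH2:4])[O-:7].C[C:3]#[CH:1]>>CC(C)(C)[N:6]1[CH2:4][C:3](C)=[CH:1][O:7]1`. The step drawn here, read from left to right, is a 1,3-dipolar cycloaddition of a nitrone to an alkyne.

Two bonds have to be made: C4-C3 and O7-C1. No bond breaks as drawn: every pair of atoms joined in the reactants stays joined in the product. The nitrone `[CH2:4]=[N+:6]([O-:7])C(C)(C)C` supplies a chain of three atoms, C4, N6 and O7. N6 stands in the middle, carries the formal positive charge and bears a tert-butyl group. O7 carries the formal negative charge and is bonded to N6 alone. C4 is a methylene end, with two hydrogens, double-bonded to N6. The alkyne `[CH:1]#[C:3]C` is propyne. Its triple bond runs between C1 and C3; C1 is the terminal carbon with one hydrogen, and C3 carries the methyl group.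

As drawn, the methylene end C4 bonds to the methyl-bearing C3, and O7 bonds to the terminal C1. In the same step, C4-N6 drops to a single bond and C3-C1 drops to a double bond. N6-O7 is drawn as a single bond on both sides. At the saddle point, the reacting atoms form a ring of five atoms.

The product `C[C:3]1=[CH:1][O:7][N:6](C(C)(C)C)[CH2:4]1` holds one new ring of five atoms, closed by C4-C3 and O7-C1, and carries no formal charges. N6 keeps its tert-butyl group, C3 its methyl group and C1 its hydrogen.

Gas phase, electronic energies, barriers from the separated molecules; the geometries come from B3LYP-D3(BJ)/def2-SVP. -1.1 kcal/mol: by so much this step's barrier moves from M06-2X/def2-TZVP, 17.3 kcal/mol, to ωB97M-V/def2-TZVP, 16.2 kcal/mol. Eight of ten of the 194 steps of its class computed alike show a move between -1.9 kcal/mol and -0.8 kcal/mol, with a median of -1.2 kcal/mol: this step lies inside that span. A next step of this class computed alike: its barrier at M06-2X/def2-TZVP plus the class's median, give or take 0.7 kcal/mol, is what to expect at ωB97M-V/def2-TZVP: it held in eight of ten or more of these steps. For this step too the sum came within the allowance: 16.1 kcal/mol, 0.1 kcal/mol from its barrier at ωB97M-V/def2-TZVP.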